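Note to self, worked through from the drawing. What the forecaster could see: the two structures, the bonds that change, the level, the medium and the question asked. What stayed hidden from it: every number of the calculation.

The reaction as drawn is `Clc1ccccc1[C:7]#[N+:2][O-:6].FC(F)(F)[C:8]#[CH:9]>>FC(F)(F)[c:8]1[o:6][n:2][c:7](-c2ccccc2Cl)[cH:9]1`. As drawn, from left to right, this step is a 1,3-dipolar cycloaddition of a nitrile oxide to an alkyne. Partner A is `[O-:6][N+:2]#[C:7]c1ccccc1Cl`, which bears N2, O6 and C7, and partner B is `[CH:9]#[C:8]C(F)(F)F`, which bears C8 and C9.

Keep the atoms straight before anything else. C7 carries the chlorophenyl ring, C8 carries the trifluoromethyl group and C9 carries the hydrogen. N2 sits between C7 and O6 in partner A, and it keeps both neighbours in the product. Two bonds form, C7-C9 and O6-C8. In the product O6, N2, C7, C9 and C8 make a five-membered ring. The triple bond C7-N2 of partner A and the triple bond C9-C8 of partner B both end up as ring bonds there. Both partners go into the product whole, with no atom lost.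

Now the forecast. The forecaster reasoned that the trifluoromethyl group should lower the alkyne orbitals and speed attack by the carbon end of the dipole. It reasoned that bending a linear triple bond should cost energy and that aryl conjugation should raise the barrier a little. The forecaster concluded that these effects should net out to one value for the barrier. The forecaster thought that the oxygen end should be the less reactive terminus, so the carbon-carbon contact should be the shorter of the two at the saddle point. The forecaster guessed a length for each contact on that picture. The forecaster pictured both partial bonds as still long and the triple bonds as only slightly bent, so it expected the transition state to lie early.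

On to the energies. The level is ωB97M-V/def2-TZVP//B3LYP-D3(BJ)/def2-SVP in the gas phase, the energies are given in electronic energy and a barrier is counted from the complex of the two partners, unless something else is named. The climb splits into distortion and interaction: the 16.0 kcal/mol of electronic energy to distort partner A, the 6.1 kcal/mol of electronic energy to distort partner B and the electronic interaction energy of -12.7 kcal/mol between them add up to the barrier of 9.4 kcal/mol in electronic energy above the separated molecules at B3LYP-D3(BJ)/def2-SVP in the gas phase. Between the two partners, the electronic distortion energy of partner B at B3LYP-D3(BJ)/def2-SVP in the gas phase, 6.1 kcal/mol, is smaller than that of partner A, 16.0 kcal/mol. Set beside that stands a barrier of 14.6 kcal/mol in electronic energy above the complex of the two partners at B3LYP-D3(BJ)/def2-SVP in the gas phase. One caution: in a basis of this size each partner borrows the other's basis functions once the two are close, which lowers the complex and the transition state by a few kcal/mol against the separated molecules (basis-set superposition). And the medium? At B3LYP-D3(BJ)/def2-SVP, in electronic energy, the SMD (solvation model based on density) continuum model of acetonitrile in place of the gas phase moves the barrier, counted from the separated molecules, by 0.0 kcal/mol: the two values count as about the same. For the height of the saddle point, the calculation gives a barrier of 16.2 kcal/mol in electronic energy above the complex of the two partners at ωB97M-V/def2-TZVP//B3LYP-D3(BJ)/def2-SVP in the gas phase. The blind forecast of 13.0 kcal/mol for the barrier in electronic energy above the complex of the two partners at ωB97M-V/def2-TZVP//B3LYP-D3(BJ)/def2-SVP in the gas phase came out 3.2 kcal/mol too low.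

Next, the geometry. The path has a single stage. At its saddle point the reacting atoms form a ring of five atoms. The optimised structure has C7-C9 measuring 2.21 Å at the transition state. The forecast of 2.15 Å for C7-C9 came out 0.06 Å too short, which counts as a hit. The carbon-oxygen contact comes with O6-C8 measuring 2.29 Å. The forecast of 2.45 Å for O6-C8 came out 0.16 Å too long. For scale, the path ends with C7-C9 measuring 1.44 Å at the product end of the path and O6-C8 measuring 1.34 Å.

How far have the bonds come at the saddle point? By bond order is meant the Wiberg bond order in the IAO basis, by charge the IAO charge, at B3LYP-D3(BJ)/def2-SVP. The two new contacts show C7-C9 with a bond order of 0.27 at the transition state and O6-C8 with a bond order of 0.20. Within the two partners, the same structure has N2-O6 with a bond order of 1.45, C7-N2 with a bond order of 2.08 and C9-C8 with a bond order of 2.60. C7-C9 has covered 22% of the way to its product bond order, and O6-C8 has covered 17% of the way to its product bond order. On average the two forming bonds stand at 20% of their change in bond order, with a synchronicity of 0.88 at the transition state. The blind forecast that the transition state would be early holds: the saddle point is early.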